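Bonds to make and break, read off `F[C:5]F.CC[C:4](C)=[CH2:2]>>CC[C@@:4]1(C)[C:5](F)(F)[CH2:2]1`: C5-C2 and C5-C4 have to be made, and C2-C4 drops to a single bond. The step drawn here, read from left to right, is an addition of a singlet carbene to an alkene (cyclopropanation). On the left, `F[C:5]F` is difluorocarbene: C5 carries its two fluorines and has no other bond. The other reactant, `[CH2:2]=[C:4](C)CC`, is an alkene with a terminal double bond, C2 being the methylene end with two hydrogens and C4 the substituted end, bearing one methyl and one ethyl group. On the right stands one molecule, `CC[C@:4]1(C)[CH2:2][C:5]1(F)F`, a cyclopropane. The ring atoms are C2, C4 and C5, and both new bonds start from C5, which is now the ring's difluoro carbon. No atom leaves its partner anywhere in the drawing. C4 now has four different groups on it, methyl, ethyl, C2 and C5, and the product is drawn with one definite configuration at that centre. Each reaction energy is taken between the separate, relaxed molecules of the two sides; all energies are electronic energies in the gas phase; the two levels differ in how the energy is computed, not in the structures: the geometries are those of B3LYP-D3(BJ)/def2-SVP. From B3LYP-D3(BJ)/def2-SVP to B3LYP-D3(BJ)/def2-TZVP this step's reaction energy goes from -56.0 kcal/mol to -47.1 kcal/mol, a shift of +8.9 kcal/mol. In this class, with 134 steps counted, the shift has its median at +9.4 kcal/mol; +8.7 kcal/mol to +10.1 kcal/mol holds eight of ten; among those counted, this step lies inside that span. On a further step of the class, the estimate of the reaction energy at B3LYP-D3(BJ)/def2-TZVP is the value at B3LYP-D3(BJ)/def2-SVP plus 9.4 kcal/mol, with a margin of 0.7 kcal/mol, as far as that span reaches from the median; it is the shift's spread that the margin measures: how near either level comes to the true value is another matter. This step by the rule: -56.0 kcal/mol plus 9.4 kcal/mol comes to -46.6 kcal/mol, where B3LYP-D3(BJ)/def2-TZVP gives -47.1 kcal/mol; the two values lie 0.5 kcal/mol apart, inside the margin.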